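Study notes, drawing first, groups on the reacting atoms: `COC[C:8](=[O:10])[CH:5]=[C:6]=[O:7].C[C:9](C(F)(F)F)=[O:3]>>COC[C:8]1=[CH:5][C:6](=[O:7])[O:3][C@@:9](C)(C(F)(F)F)[O:10]1`. C9 bears a methyl group and a trifluoromethyl group, and its carbonyl oxygen is O3. C8 bears a methoxymethyl group and its carbonyl oxygen O10, and C5 joins it to the ketene carbon C6, which holds O7. O10-C9 and C6-O3 are the two bonds that form, closing a six-membered ring of O10, C8, C5, C6, O3 and C9. In that ring C8-C5 rises to a double bond, while O10-C8, C5-C6 and C9-O3 each drop to a single bond.

The step drawn here, read from left to right, is a [4+2] cycloaddition of an alpha-oxoketene with a carbonyl compound to a 1,3-dioxin-4-one.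

The forecaster reasoned that the trifluoromethyl group would make C9 much more electrophilic, so that O10 could bond to it at small cost. It reasoned that the same group would weaken O3 as a donor, but it judged C6 electrophilic enough for this to matter less. The methoxymethyl group should only slightly perturb the four-atom component. The forecaster pictured a planar-like arrangement of the two molecules, and it concluded that the barrier should be low. The forecaster expected a clearly exothermic step on the electronic surface, with two new carbon-oxygen bonds paid for by two pi bonds. Consuming the destabilized trifluoromethyl ketone should help. The product would keep only one carbonyl, so the release should stay limited.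

How high does the saddle point sit? What follows is electronic energy at ωB97M-V/def2-TZVP on geometries from B3LYP-D3(BJ)/def2-SVP in the gas phase wherever nothing else is named, with each barrier counted from the separated molecules. The bare climb is a barrier of 3.0 kcal/mol in electronic energy above the separated molecules at ωB97M-V/def2-TZVP//B3LYP-D3(BJ)/def2-SVP in the gas phase. The blind forecast of 14.0 kcal/mol for the barrier in electronic energy above the separated molecules at ωB97M-V/def2-TZVP//B3LYP-D3(BJ)/def2-SVP in the gas phase was 11.0 kcal/mol too high.

Next on the ladder stands a barrier of 4.8 kcal/mol in electronic energy with zero-point energy above the separated molecules at ωB97M-V/def2-TZVP//B3LYP-D3(BJ)/def2-SVP in the gas phase. Enthalpy is the next rung, with a barrier of 4.1 kcal/mol in enthalpy above the separated molecules at ωB97M-V/def2-TZVP//B3LYP-D3(BJ)/def2-SVP in the gas phase. The free energy of activation is the free-energy difference between the saddle point and the starting state, the quantity that enters the rate. The first free-energy figure is a barrier of 19.2 kcal/mol in free energy (harmonic, 1 atm) above the separated molecules at ωB97M-V/def2-TZVP//B3LYP-D3(BJ)/def2-SVP in the gas phase. For the step from the bare surface, going from electronic energy to free energy (harmonic, 1 atm) at B3LYP-D3(BJ)/def2-SVP in the gas phase raises the barrier, counted from the separated molecules, by 16.2 kcal/mol. Treating the low modes differently gives a barrier of 19.5 kcal/mol in free energy (low modes after Grimme, 1 atm) above the separated molecules at ωB97M-V/def2-TZVP//B3LYP-D3(BJ)/def2-SVP in the gas phase. The other standard state gives a barrier of 17.3 kcal/mol in free energy (harmonic, 1 M) above the separated molecules at ωB97M-V/def2-TZVP//B3LYP-D3(BJ)/def2-SVP in the gas phase. Both changes at once give a barrier of 17.6 kcal/mol in free energy (low modes after Grimme, 1 M) above the separated molecules at ωB97M-V/def2-TZVP//B3LYP-D3(BJ)/def2-SVP in the gas phase.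

Now where the step leads. The separated sides give a reaction energy in electronic energy between the separate, relaxed molecules of the two sides at ωB97M-V/def2-TZVP//B3LYP-D3(BJ)/def2-SVP in the gas phase that comes to -28.1 kcal/mol. The blind forecast of -24.0 kcal/mol for the reaction energy in electronic energy between the separate, relaxed molecules of the two sides at ωB97M-V/def2-TZVP//B3LYP-D3(BJ)/def2-SVP in the gas phase was 4.1 kcal/mol too high. The path's two minima give a reaction energy in electronic energy between the minima at the two ends of the path at ωB97M-V/def2-TZVP//B3LYP-D3(BJ)/def2-SVP in the gas phase that comes to -23.1 kcal/mol. Those minima also carry a reaction energy in electronic energy between the minima at the two ends of the path at B3LYP-D3(BJ)/def2-SVP in the gas phase that comes to -21.5 kcal/mol.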